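Question: for the hydrogen shift `CN=[C:9]=[CH:4][OH:2]>>[H]/[O+:2]=[C-:4]\[CH:9]=N/C`, how high is the barrier at each level applied to it, and how does the number move from one level to the next?

Answer. Start from the reactant `CN=[C:9]=[CH:4][OH:2]`. C4 carries the hydroxyl oxygen O2 and the hydrogen H4, and it is joined by a double bond to C9. C9 bears no hydrogen; its other neighbour is the nitrogen, also joined by a double bond, and the nitrogen carries a methyl group. In the product `[H]/[O+:2]=[C-:4]\[CH:9]=N/C` the former H4 stands on C9. The bond C4-H4 breaks and the bond C9-H4 forms. C4 is left with two neighbours, O2 and C9, and is drawn with a negative formal charge next to a positive one on O2. C4-C9 drops to a single bond and C4-O2 rises to a double bond in the drawing, while the double bond from C9 to nitrogen and the methyl group stay as they are.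

H4 moves between two carbon atoms that are bonded to each other, so at the saddle point the reacting atoms C4, H4 and C9 form a ring of three atoms. The saddle point and the minima on both sides were optimised at B3LYP-D3(BJ)/def2-SVP; each of the other levels is a single point on those structures.

Two things are open. How high is the climb to this ring at the level of the optimisation? What do the other levels make of the same climb?

A word on conventions comes before any energy: what follows is electronic energy at B3LYP-D3(BJ)/def2-SVP in the gas phase wherever nothing else is named, with each barrier counted from the minimum at the reactant end of the path.

For the barriers, the calculation gives the following account: with the saddle point and the minima on both sides kept as optimised at B3LYP-D3(BJ)/def2-SVP, the barrier in electronic energy above the minimum at the reactant end of the path in the gas phase comes to 54.6 kcal/mol at B3LYP-D3(BJ)/def2-SVP, 54.8 kcal/mol at B3LYP/def2-SVP and 56.1 kcal/mol at M06-2X/def2-TZVP.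

The reaction energies belong in a paragraph of their own. At the level of the optimisation the calculation gives a reaction energy of 34.4 kcal/mol in electronic energy between the minima at the two ends of the path at B3LYP-D3(BJ)/def2-SVP in the gas phase. With the dispersion term left out it gives a reaction energy of 34.9 kcal/mol in electronic energy between the minima at the two ends of the path at B3LYP/def2-SVP//B3LYP-D3(BJ)/def2-SVP in the gas phase. The third level gives a reaction energy of 35.9 kcal/mol in electronic energy between the minima at the two ends of the path at M06-2X/def2-TZVP//B3LYP-D3(BJ)/def2-SVP in the gas phase.

Now the shifts, in the same order of levels. As for the dispersion term, at B3LYP-D3(BJ)/def2-SVP, in electronic energy, the D3(BJ) dispersion term moves the barrier, counted from the minimum at the reactant end of the path, by 0.1 kcal/mol, which counts as about the same. As for the third level, going from B3LYP-D3(BJ)/def2-SVP to M06-2X/def2-TZVP//B3LYP-D3(BJ)/def2-SVP, in electronic energy in the gas phase, raises the barrier, counted from the minimum at the reactant end of the path, by 1.5 kcal/mol.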